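Note to self, straight from the drawing, groups on the reacting atoms: `COC(=O)[N:2]=[N+:4]=[N-:9].C[C:6](C1CC1)=[CH2:7]>>COC(=O)[N:2]1[N:4]=[N:9][C@@:6](C)(C2CC2)[CH2:7]1`. The step drawn here, read from left to right, is a 1,3-dipolar cycloaddition of an azide to an alkene.

One molecule holds a chain of three nitrogens, N2, N4 and N9. N2 carries a methoxycarbonyl group through its carbonyl carbon, N4 in the middle bears a formal plus charge, and N9 at the far end bears a formal minus charge and has no substituent. The other molecule is an alkene with its double bond between C6 and C7. C7 is a methylene end with two hydrogens, and C6 carries a methyl group and a cyclopropyl group.

Two bonds form: N2-C7 joins the acylated nitrogen to the methylene end, and N9-C6 joins the far nitrogen to the carbon with the two groups. N2-N4 drops to a single bond, and C7-C6 drops to a single bond. The product is drawn with no formal charges, as a five-membered ring of N2, N4, N9, C6 and C7. C6 is a stereocentre there, bonded to N9, C7, the methyl group and the cyclopropyl group, and it is drawn as one configuration.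

Nothing was optimised in a solvent model: the gas-phase geometries are kept, and the energy in such a model is computed on them as they are; barriers are heights above the separated molecules; the level is B3LYP-D3(BJ)/def2-SVP throughout, and the kind of energy is electronic. From the gas phase to a conductor-like polarizable continuum model of toluene this step's barrier goes from 14.4 kcal/mol to 14.8 kcal/mol, and the shift is +0.4 kcal/mol. Looking at all 759 counted steps of this class, the median shift of the barrier is +0.9 kcal/mol; eight of ten lie between +0.4 kcal/mol and +1.6 kcal/mol; this step belongs to those counted and lies at the lower edge of that span. For a further step that belongs to this class, the estimate of the barrier in the conductor-like model of toluene is the value in the gas phase plus 0.9 kcal/mol, plus or minus 0.7 kcal/mol, the span's greatest distance from the median; the margin takes up the spread of the shift: how near a continuum model comes to a real solvent is another matter; the margin of this class is larger than half of its median shift (0.7 kcal/mol against 0.9 kcal/mol): in eight of ten counted steps the barrier shifts the same way, by +0.4 kcal/mol at one end and +1.6 kcal/mol at the other. This step's barrier by the rule is 14.4 kcal/mol plus 0.9 kcal/mol, which is 15.3 kcal/mol; the calculation in the conductor-like model of toluene gives 14.8 kcal/mol, a distance of 0.5 kcal/mol, inside the margin; with nothing added the gap would be 0.4 kcal/mol: on this step the rule does worse than leaving the barrier as it is. This step's gas-phase barrier is better taken from ωB97M-V/def2-TZVP, which on the same geometries gives 21.9 kcal/mol.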